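Looking at `C[C:6]1([CH2:8][NH2:4])CC1NN>>[NH2+:4]=[CH-:8].C[CH:6]1CC1NN`, the forecaster thought of a carbene inserting into a carbon-hydrogen bond, run backwards.

What does the drawing itself say? C6 is a carbon of the three-membered ring, and it bears a methyl group and the aminomethyl carbon C8. C8 carries N4 and H8. Across the arrow C6-H8 forms, C8-H8 breaks, C6-C8 breaks, and C8-N4 rises to a double bond. The ring stays closed, and the hydrazino group stays on its own ring carbon. The fragment `[CH-]=[NH2+]` departs and `CC1CC1NN` remains.

What would such a step cost? The forecaster argued that two bonds break while only one is made, and that the fragment released holds a divalent carbon. The amino group should ease this by giving its lone pair to the empty orbital of that carbon. Even so the step should stay strongly uphill. The forecaster expected no relief from the three-membered ring. The forecaster concluded that this bond bookkeeping would dominate the barrier.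

What should the transition state look like? The forecaster reasoned that so uphill a step would have a transition state resembling the products. It concluded that this transition state would be late. The forecaster pictured C6, H8 and C8 in a three-centred arrangement. The migrating hydrogen should stand roughly midway between the two carbons, leaning toward C8.

How high is the barrier, then? The reckoning now passes to the calculation. Unless something else is named, an energy here is an electronic energy at ωB97M-V/def2-TZVP on geometries from B3LYP-D3(BJ)/def2-SVP in the gas phase, and a barrier is counted from the minimum at the reactant end of the path. The step as a whole carries a 47.4 kcal/mol reaction energy in electronic energy between the minima at the two ends of the path at ωB97M-V/def2-TZVP//B3LYP-D3(BJ)/def2-SVP in the gas phase. The climb comes out as a barrier of 81.5 kcal/mol in electronic energy above the minimum at the reactant end of the path at ωB97M-V/def2-TZVP//B3LYP-D3(BJ)/def2-SVP in the gas phase. The blind forecast of 78.0 kcal/mol for the barrier in electronic energy above the minimum at the reactant end of the path at ωB97M-V/def2-TZVP//B3LYP-D3(BJ)/def2-SVP in the gas phase was 3.5 kcal/mol too low.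

Where does the hydrogen stand? The new bond settles at C6-H8 measuring 1.10 Å at the product end of the path. The optimised structure has C6-H8 measuring 1.49 Å at the transition state. The forecast of 1.38 Å for C6-H8 was 0.11 Å too short. The bond that H8 leaves is the next to look at. It shows C8-H8 measuring 1.10 Å at the reactant end of the path and then C8-H8 measuring 1.20 Å at the transition state. The forecast of 1.27 Å for C8-H8 was 0.07 Å too long, which counts as a hit.

What of the carbon-carbon bond? The calculation takes it from C6-C8 measuring 1.54 Å at the reactant end of the path to C6-C8 measuring 2.40 Å at the transition state.

How are the charges shared out? Charges are IAO charges and bond orders are Wiberg bond orders in the IAO basis, at B3LYP-D3(BJ)/def2-SVP. The departing carbon shows a charge of -0.13 e on C8 at the reactant end of the path and a charge of -0.25 e on C8 at the transition state. The migrating hydrogen carries a charge of 0.13 e on H8 at the reactant end of the path and a charge of 0.18 e on H8 at the transition state. The ring carbon has a charge of 0.01 e on C6 at the reactant end of the path and a charge of -0.11 e on C6 at the transition state.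

How far have the bonds come? The calculation assigns a C6-H8 bond order of 0.27, a C8-H8 bond order of 0.67 and a C6-C8 bond order of 0.45. The bond to the amino nitrogen has a C8-N4 bond order of 1.39. In terms of progress, C6-H8 has made 29% of its change in bond order, and C8-H8 has made 29% of its change in bond order. For the carbon-carbon bond, C6-C8 has made 53% of its change in bond order. At the transition state, C6-H8 is less advanced than C6-C8, and C6-C8 is further along than C8-H8 at the transition state. The three forming and breaking bonds have made 37% of their change in bond order on average at the transition state, with a synchronicity of 0.78 at the transition state. Along the path the bonds change in one stage. The blind forecast that the transition state would be late does not hold: this is an early transition state.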